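How high is the barrier of the step `CC/[N+:8]([O-:1])=[CH:3]/c1ccccc1.FC(F)(F)[C:6]#[CH:9]>>CC[N:8]1[O:1][C:6](C(F)(F)F)=[CH:9][C@@H:3]1c1ccccc1`, how long are C3-C9 and O1-C6 at its transition state, and how far along the path does that transition state stand?

The forecaster saw only the structures, the bonds that change, the level, the medium and what was asked; it saw no number of the calculation. As drawn, from left to right, this step is a 1,3-dipolar cycloaddition of a nitrone to an alkyne. Partner A is `CC/[N+:8]([O-:1])=[CH:3]/c1ccccc1`, which bears O1, C3 and N8, and partner B is `[CH:9]#[C:6]C(F)(F)F`, which bears C6 and C9. In partner A, C3 carries the phenyl group and N8 carries the ethyl group. N8 bears the formal positive charge and O1 the formal negative charge. In partner B, C6 carries the trifluoromethyl group and C9 is the terminal carbon of the triple bond. The bonds C3-C9 and O1-C6 form, and C3-N8 drops to a single bond. The drawn product has a ring of five atoms, made up of O1, N8, C3, C9 and C6, with a double bond between C6 and C9.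

The forecaster reasoned that the trifluoromethyl group would draw electron density away from the alkyne and would lower its empty orbitals. It expected the filled orbital of the nitrone to donate into the empty orbital of the alkyne. The forecaster judged that an alkyne would otherwise be a poorer partner than an alkene. The phenyl group on C3 should raise the barrier a little, and the ethyl group on nitrogen should help. The forecaster concluded that the barrier would lie under that of an unactivated alkyne.

For the lengths, the forecaster expected the largest empty-orbital lobe of the alkyne to sit on C9. It mistook C3 for the more nucleophilic partner for that carbon, though a nitrone's nucleophilic end is the oxygen, and so reasoned that C3-C9 should be the shorter bond at the transition state. On that mistaken premise, O1-C6 should trail because C6 would be the terminus with the smaller coefficient and the oxygen lone pair would be low in energy. The forecaster pictured both distances as still above bonding length and the alkyne as only modestly bent. It concluded that the transition state would be central.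

Now the calculation. The path runs in one stage. The setting, unless another is named: electronic energy, M06-2X/def2-TZVP//B3LYP-D3(BJ)/def2-SVP, the gas phase, with a barrier measured from the complex of the two partners. The energy of the step divides into the distortion of each partner and the interaction between them. The electronic distortion energy of partner A at B3LYP-D3(BJ)/def2-SVP in the gas phase, 14.5 kcal/mol, is larger than that of partner B, 12.2 kcal/mol. Against these costs the calculation places an electronic interaction energy of -19.4 kcal/mol between the two distorted partners at the transition state at B3LYP-D3(BJ)/def2-SVP in the gas phase. The 14.5 kcal/mol of electronic energy to distort partner A, the 12.2 kcal/mol of electronic energy to distort partner B and the electronic interaction energy of -19.4 kcal/mol between them add up to the barrier of 7.3 kcal/mol in electronic energy above the separated molecules at B3LYP-D3(BJ)/def2-SVP in the gas phase. The height of the step comes out as a barrier of 18.4 kcal/mol above the complex of the two partners, in electronic energy at M06-2X/def2-TZVP//B3LYP-D3(BJ)/def2-SVP in the gas phase. The blind forecast of 14.0 kcal/mol for the barrier in electronic energy above the complex of the two partners at M06-2X/def2-TZVP//B3LYP-D3(BJ)/def2-SVP in the gas phase lies 4.4 kcal/mol under the calculated value. The path ends at a reaction energy of -41.7 kcal/mol between the minima at the two ends of the path, in electronic energy at M06-2X/def2-TZVP//B3LYP-D3(BJ)/def2-SVP in the gas phase.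

Next come the two new bonds. The optimised saddle point has C3-C9 measuring 2.19 Å at the transition state. The forecast of 2.18 Å for C3-C9 is 0.01 Å shorter than the calculated value and counts as a hit. The oxygen end of the ring shows O1-C6 measuring 2.01 Å. The forecast of 2.30 Å for O1-C6 is 0.29 Å longer than the calculated value. The guess that C3-C9 would be the shorter bond at the transition state does not hold. The product structure has C3-C9 measuring 1.51 Å at the product end of the path and O1-C6 measuring 1.35 Å.

By bond order is meant the Wiberg bond order in the IAO basis, by charge the IAO charge, at B3LYP-D3(BJ)/def2-SVP. The bond order of C3-C9 at the transition state, 0.35, and that of O1-C6, 0.35, are about the same. The bonds already present in the partners stand at a bond order of 1.34 for C3-N8 at the transition state, a bond order of 1.21 for N8-O1 and a bond order of 2.44 for C9-C6. Charge also passes between the two molecules: partner A has given up 0.10 e of charge at the transition state, and partner B has taken up 0.10 e of charge at the transition state.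

How far have the forming bonds come? C3-C9 stands at 34% of its change in bond order at the transition state, and O1-C6 stands at 32% of its change in bond order. The two forming bonds have made 33% of their change in bond order on average. The calculation assigns a synchronicity of 0.97 at the transition state. As for the look of the saddle point, the blind forecast that the transition state would be central does not hold: the saddle point is early.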